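Which bonds change in the step `O=[S:2]1(=O)[CH2:9][C:6](F)=[CH:4][C@@H:5]1c1ccccc1>>O=[S:2]=O.F[C:6](=[CH2:9])/[CH:4]=[CH:5]/c1ccccc1`, and what stands on each side of it? C9-S2 and C5-S2 have to break, and no bond forms between atoms that were apart in the reactant. The step drawn here, read from left to right, is a cheletropic loss of sulfur dioxide from a 3-sulfolene to a diene. The reactant is one molecule, a five-membered ring that contains a sulfone sulfur. In that ring S2 is bound to C9 and to C5, and it carries two oxygen atoms. The ring's one double bond is C6-C4, and the fluorine stands on C6. The carbon ends of the two breaking bonds differ as drawn: C9 is a methylene carbon, while C5 carries one hydrogen and the phenyl group and is the stereocentre of the reactant. The product side holds two molecules. One is sulfur dioxide, with S2 bound to oxygen alone. The other is an open-chain fluorinated phenylbutadiene, whose four-carbon chain runs C9, C6, C4, C5 and which has no stereocentre. In it, C9-C6 rises to a double bond, with C9 as the methylene end of the diene. C4-C5 also rises to a double bond, drawn trans, with the phenyl group on C5 opposite C6. C6-C4 drops to a single bond and links the two double bonds. Both reaction energies are differences between the separate, relaxed molecules of the two sides, product side less reactant side; the geometries, the harmonic frequencies and the energies all come from one level, B3LYP-D3(BJ)/def2-SVP in the gas phase; the class is one in which one molecule becomes two. In electronic energy the reaction energy is 0.5 kcal/mol, with zero-point energy -2.8 kcal/mol: this step's correction comes to -3.3 kcal/mol. The correction is a change in zero-point energy, the energy that every vibration keeps even at absolute zero: where one molecule splits, some of its vibrations turn into translation and rotation of the two parts, which takes from the product side's zero-point energy. Class aside, over 8,144 computed steps in which one molecule becomes two, none larger than 24 non-hydrogen atoms, the corrections centre on a median of -3.8 kcal/mol, with four in five between -5.0 kcal/mol and -2.4 kcal/mol; without a class to go by, the estimate is the electronic reaction energy less 3.8 kcal/mol, give or take 1.4 kcal/mol. In this class by itself 493 steps are counted: a median correction of -3.5 kcal/mol, with four in five from -3.8 kcal/mol to -3.2 kcal/mol; the step told here stands inside that range. The reaction energy with zero-point energy of a further step of this class is estimated by its electronic reaction energy less 3.5 kcal/mol, the margin being 0.3 kcal/mol, as far as that range reaches from the median; it is the correction's spread that the margin measures: how accurate the reaction energy is at this level is another matter. The coarser rule, worked on this step, gives -3.3 kcal/mol where the calculation has -2.8 kcal/mol: 0.5 kcal/mol apart, inside the coarser rule's margin of 1.4 kcal/mol. With the class known, 0.5 kcal/mol less 3.5 kcal/mol comes to -3.0 kcal/mol, which leaves 0.2 kcal/mol to the computed -2.8 kcal/mol, inside the class's margin of 0.3 kcal/mol; the nearer estimate is the class's. B3LYP-D3(BJ)/def2-SVP puts this step's electronic reaction energy too low: on the same geometries ωB97M-V/def2-TZVP gives +10.6 kcal/mol. With zero-point energy that makes +7.3 kcal/mol, which is uphill, not downhill.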